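In `Brc1ccc([CH2:7][OH:1])cc1` the carbon C7 bears the bromophenyl group, the hydroxyl oxygen O1 and the hydrogen H7, and O1 bears H1. In `C1CC1[CH:9]=[O:4]` the carbon C9 bears the cyclopropyl group and, by a double bond, the oxygen O4. The reaction as drawn is `Brc1ccc([CH2:7][OH:1])cc1.C1CC1[CH:9]=[O:4]>>Brc1ccc([CH:7]=[O:1])cc1.C1CC1[CH2:9][OH:4]`. Read from the labels, H7-C7 and O1-H1 break, while H7-C9 and H1-O4 form. C7-O1 rises to a double bond and C9-O4 drops to a single bond. The step drawn here, read from left to right, is an uncatalysed transfer of two hydrogens from an alcohol to a carbonyl group.

How high is the saddle point of this step? From which starting point is its height counted, and how does the number move when the energy is evaluated by another method on the same geometries? For the energies that answer these questions, the level is ωB97M-V/def2-TZVP//B3LYP-D3(BJ)/def2-SVP in the gas phase, the energies are given in electronic energy and a barrier is counted from the separated molecules, unless something else is named. The step has to cross a barrier of 28.0 kcal/mol above the separated molecules, in electronic energy at ωB97M-V/def2-TZVP//B3LYP-D3(BJ)/def2-SVP in the gas phase.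

The separated molecules are one zero. The minimum at the reactant end of the path, the complex of the two partners, is a second one. Its climb to the saddle point comes out as a barrier of 38.5 kcal/mol above the complex of the two partners, in electronic energy at ωB97M-V/def2-TZVP//B3LYP-D3(BJ)/def2-SVP in the gas phase. How far apart do the two zeros lie at the level of the geometries? Counted from the complex of the two partners the barrier in electronic energy at B3LYP-D3(BJ)/def2-SVP in the gas phase is 14.2 kcal/mol higher than counted from the separated molecules. The depth of the complex is no sharp number here: in a double-zeta basis close partners borrow each other's basis functions, and that lowers both the complex and the transition state by a few kcal/mol against the separated molecules.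

The next question concerns the level alone. On the geometries optimised at B3LYP-D3(BJ)/def2-SVP, the saddle point's and those of the minima on both sides, the barrier in electronic energy above the separated molecules in the gas phase comes to 19.1 kcal/mol at B3LYP-D3(BJ)/def2-SVP, 29.0 kcal/mol at B3LYP/6-31G(d), 23.1 kcal/mol at ωB97X-D/def2-SVP, 26.4 kcal/mol at ωB97X-D/def2-TZVP and 28.0 kcal/mol at ωB97M-V/def2-TZVP. Each of these levels can also be set against the one that produced the geometries. In turn, set against B3LYP-D3(BJ)/def2-SVP, B3LYP/6-31G(d)//B3LYP-D3(BJ)/def2-SVP raises the barrier, counted from the separated molecules, by 9.9 kcal/mol; both barriers are in electronic energy in the gas phase. Next, set against B3LYP-D3(BJ)/def2-SVP, ωB97X-D/def2-SVP//B3LYP-D3(BJ)/def2-SVP raises the barrier, counted from the separated molecules, by 4.0 kcal/mol; both barriers are in electronic energy in the gas phase. Then, set against B3LYP-D3(BJ)/def2-SVP, ωB97X-D/def2-TZVP//B3LYP-D3(BJ)/def2-SVP raises the barrier, counted from the separated molecules, by 7.3 kcal/mol; both barriers are in electronic energy in the gas phase.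

The remaining variation is the surrounding medium, in three continuum calculations. Going from the gas phase to a conductor-like polarizable continuum model of acetonitrile at B3LYP-D3(BJ)/def2-SVP, in electronic energy, raises the barrier, counted from the separated molecules, by 1.8 kcal/mol. Next, going from the gas phase to the SMD (solvation model based on density) continuum model of acetonitrile at B3LYP-D3(BJ)/def2-SVP, in electronic energy, raises the barrier, counted from the separated molecules, by 1.1 kcal/mol. Then, going from the gas phase to a conductor-like polarizable continuum model of toluene at B3LYP-D3(BJ)/def2-SVP, in electronic energy, raises the barrier, counted from the separated molecules, by 1.1 kcal/mol.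

Where does the step lead? At the product end of the path, C7 carries O1 by a double bond, C9 carries the former H7, and O4 carries the former H1. The step shows a 4.9 kcal/mol reaction energy between the minima at the two ends of the path, in electronic energy at ωB97M-V/def2-TZVP//B3LYP-D3(BJ)/def2-SVP in the gas phase. The step also has a 4.8 kcal/mol reaction energy between the minima at the two ends of the path, in electronic energy at B3LYP-D3(BJ)/def2-SVP in the gas phase.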